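`C[C:7]1=[C:6](C2OCCO2)[CH2:1][S:8](=O)(=O)[CH2:2]1`

The bonds to look at are C1-S8 and C2-S8, in this reaction: `C[C:7]1=[C:6](C2OCCO2)[CH2:1][S:8](=O)(=O)[CH2:2]1>>C[C:7]([C:6](C1OCCO1)=[CH2:1])=[CH2:2].O=[S:8]=O`. As drawn, from left to right, this step is a cheletropic loss of sulfur dioxide from a 3-sulfolene to a diene. The reactant is a five-membered ring of four carbons and one sulfur: S8 is joined to C1 and C2, C1 is bonded to C6, C2 is bonded to C7, and a double bond links C6 and C7. S8 carries two oxygens, each drawn with a double bond. C1 and C2 are methylene carbons, each with two hydrogens. C7 bears a methyl group. C6 bears a cyclic acetal, a second five-membered ring: the carbon attached to C6 holds one hydrogen and two ring oxygens, and a two-carbon bridge links those oxygens. On the right stand two molecules. One is sulfur dioxide, S8 with its two oxygens and no bond to carbon. The other is the diene, an open chain of C1, C6, C7 and C2. C1-S8 and C2-S8 are gone. No pair of atoms that is unbonded on the left is bonded on the right. C1-C6 rises to a double bond, C7-C2 rises to a double bond, and C6-C7 drops to a single bond. Electronic energies in the gas phase are used throughout; by reaction energy is meant the difference between the separate, relaxed molecules of the two sides; one set of geometries, optimised at B3LYP-D3(BJ)/def2-SVP, serves both levels. For this step the calculation gives a reaction energy of 10.2 kcal/mol at B3LYP-D3(BJ)/def2-SVP and of 20.2 kcal/mol at ωB97M-V/def2-TZVP, a shift of +10.0 kcal/mol. Among the 493 steps counted for this class, the median shift is +8.8 kcal/mol and eight of ten fall between +7.6 kcal/mol and +10.1 kcal/mol; this step, one of those counted, lies inside that span. For a further step in this class, the estimate of the reaction energy at ωB97M-V/def2-TZVP is the value at B3LYP-D3(BJ)/def2-SVP plus 8.8 kcal/mol, allowing 1.3 kcal/mol, that span's farthest reach from its median; such a margin covers the move from one level to the other and says nothing of the error left at the second. Worked on this step, 10.2 kcal/mol plus 8.8 kcal/mol makes 19.0 kcal/mol; the value computed at ωB97M-V/def2-TZVP is 20.2 kcal/mol, a gap of 1.2 kcal/mol, inside the margin.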